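The opening thought on seeing `COC(=O)[c:4]1c(=O)o[cH:2][cH:1][cH:9]1.C/[CH:8]=[CH:5]/C(F)(F)F>>COC(=O)[C@@:4]12C(=O)O[C@@H:2]([CH:1]=[CH:9]1)[C@H:5](C(F)(F)F)[C@H:8]2C` is a simple one: the six-membered ring on the left takes up the alkene across C2 and C4, and two bonds form, C4-C8 and C2-C5. As drawn, from left to right, this step is a Diels-Alder reaction of a 2-pyrone with an alkene. Partner A is `COC(=O)[c:4]1[cH:9][cH:1][cH:2]oc1=O`, which bears C1, C2, C4 and C9, and partner B is `C/[CH:8]=[CH:5]/C(F)(F)F`, which bears C5 and C8. The ester group stands on C4 and the ring oxygen on C2, while C1 and C9 lie between these two ring atoms. The methyl group stands on C8 and the trifluoromethyl group on C5. As drawn, C9-C1 rises to a double bond and C8-C5 drops to a single bond.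

The forecaster judged partner A to be electron-poor because of its ring carbonyl and its ester group. It reasoned that partner B would offer no strong activating group conjugated to its double bond. The forecaster concluded that the electronic match would be weak. A weak match should make the barrier costly, and giving up the stabilization of the pyrone ring should add to that cost. For the geometry, the forecaster reasoned that the substituents on C4 and C8 would hold that contact back. It expected C4-C8 to be the longer contact at the transition state, and C2-C5 should be the shorter one. The forecaster assumed that neither forming bond would be very advanced. The forecaster judged the transition state to be central overall.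

Throughout what comes next, the level is ωB97M-V/def2-TZVP//B3LYP-D3(BJ)/def2-SVP in the gas phase and the energies are given in electronic energy with zero-point energy, unless something else is named; a barrier is counted from the separated molecules. By bond order is meant the Wiberg bond order in the IAO basis, by charge the IAO charge, at B3LYP-D3(BJ)/def2-SVP. Along the reaction coordinate, the path runs in one stage. The calculation opens with a 15.1 kcal/mol barrier in electronic energy above the separated molecules at B3LYP-D3(BJ)/def2-SVP in the gas phase. The figure of reference for this step is a 21.5 kcal/mol barrier in electronic energy with zero-point energy above the separated molecules at ωB97M-V/def2-TZVP//B3LYP-D3(BJ)/def2-SVP in the gas phase. The blind forecast of 27.0 kcal/mol for the barrier in electronic energy with zero-point energy above the separated molecules at ωB97M-V/def2-TZVP//B3LYP-D3(BJ)/def2-SVP in the gas phase was 5.5 kcal/mol too high. For the step as a whole, the computed result is a reaction energy in electronic energy with zero-point energy between the separate, relaxed molecules of the two sides at ωB97M-V/def2-TZVP//B3LYP-D3(BJ)/def2-SVP in the gas phase that comes to -27.0 kcal/mol.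

Two further quantities describe the climb. As to the cost of deforming the partners, the electronic distortion energy of partner B at B3LYP-D3(BJ)/def2-SVP in the gas phase, 15.3 kcal/mol, is smaller than that of partner A, 22.8 kcal/mol. The counterweight is an electronic interaction energy of -22.9 kcal/mol between the two distorted partners at the transition state at B3LYP-D3(BJ)/def2-SVP in the gas phase. Among the frontier orbitals, the gap from the HOMO of partner B to the LUMO of partner A at B3LYP-D3(BJ)/def2-SVP, 5.4 eV, is smaller than the gap from the HOMO of partner A to the LUMO of partner B at B3LYP-D3(BJ)/def2-SVP, 6.4 eV. The flow of charge is stated by two matching figures: partner A has taken up 0.04 e of charge at the transition state, and partner B has given up 0.04 e of charge at the transition state.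

The geometry of the saddle point comes next. The optimised structure has a C4-C8 distance of 2.30 Å at the transition state. The forecast of 2.45 Å for C4-C8 was 0.15 Å too long, which counts as a hit. The other new bond appears with a C2-C5 distance of 2.13 Å. The forecast of 2.22 Å for C2-C5 was 0.09 Å too long, which counts as a hit. The product end of the path has a C4-C8 distance of 1.58 Å at the product end of the path and a C2-C5 distance of 1.55 Å.

What remains is the character of the transition state. Its two new bonds carry a bond order of 0.33 for C4-C8 at the transition state and a bond order of 0.42 for C2-C5. Within the ring of partner A the computed values are a bond order of 1.53 for C9-C1, a bond order of 1.30 for C4-C9 and a bond order of 1.30 for C1-C2. The alkene of partner B has a bond order of 1.42 for C8-C5. Measured against the two ends of the path, C4-C8 stands at 36% of its change in bond order, and C2-C5 stands at 44% of its change in bond order. On average the two forming bonds stand at 40% of their change in bond order, with a synchronicity of 0.90 at the transition state. The blind forecast that the transition state would be central does not hold: this is an early transition state.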